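What could the forecaster see? Only the drawn structures, the list of changing bonds, the method and the medium. It saw no energy, no length, no bond order. I start from the same place.

I look at the reactant, `O=C(C[CH3:4])[C:8]#[N:1]`. A ketone carbon carries an ethyl group on one side and a cyano group on the other. C4 is the terminal carbon of the ethyl group. H4 sits on it. C8 is the cyano carbon and N1 its nitrogen.

Now the product, `[O-]C1=[C+:8][NH:1][CH2:4]C1`. It is a five-membered ring. N1 now carries the former H4 and is joined to C4. C8 is drawn with a positive formal charge, the oxygen with a negative one.

I write down what must happen. C4-H4 breaks. N1-H4 forms. C4-N1 forms, and that closes the ring. All of it is one step.

Then the forecaster's line of thought. The forecaster reasoned that nothing helps the cleavage at C4, since the hydrogen is an ordinary methyl hydrogen removed from the carbonyl group. It reasoned that the cyano nitrogen would be a poor base. The forecaster judged the charge-separated ring product to be poorly stabilised, so it expected a strongly uphill reaction. From that it expected a transition state close to the product in character. The forecaster argued that bending the linear cyano group and pulling the methyl end round would be costly, and it expected a very large gas-phase barrier. For the geometry, it expected the forming bonds to be well advanced. The C4-N1 contact should then be shortened toward a bond that is about to settle. H4 should be in flight, closer to nitrogen than to carbon, with the N1-H4 distance still stretched.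

Now I go through the calculation, one item after the other.

I begin with the hydrogen. Where is H4 at the saddle point? The optimised structure has N1-H4 at 1.01 Å at the transition state. For that distance, the forecast of 1.33 Å for N1-H4 is 0.32 Å longer than the calculated value. The product end shows N1-H4 at 1.02 Å at the product end of the path.

I turn to the bond that H4 leaves. It starts with C4-H4 at 1.10 Å at the reactant end of the path. At the saddle point I find C4-H4 at 2.07 Å at the transition state.

Next the ring closure. The carbon and the nitrogen stand apart, with C4-N1 at 2.31 Å. The forecast of 2.05 Å for C4-N1 is 0.26 Å shorter than the calculated value. The closed ring has C4-N1 at 1.50 Å at the product end of the path.

Lengths are one measure. I want bond orders as well. A word on definitions: bond orders are Wiberg bond orders in the IAO basis and charges are IAO charges, at B3LYP-D3(BJ)/def2-SVP. In these terms the bond order of N1-H4 at the transition state, 0.82, is larger than that of C4-N1, 0.37. The bond to carbon is left with a bond order of 0.04 for C4-H4 at the transition state. The cyano bond shows a bond order of 2.23 for C8-N1.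

How far has each bond come? C4-H4 has made 96% of its change in bond order, and N1-H4 has made 93% of its change in bond order. For the ring bond, C4-N1 has made 39% of its change in bond order. As for the sequence, along the path N1-H4 changes before C4-N1. Across the set, the three forming and breaking bonds have made 76% of their change in bond order on average at the transition state. On where the saddle point lies, the blind forecast that the transition state would be late holds: the saddle point is late.

What moves at the top? The structure has a single imaginary frequency of 1104i cm-1. Within that mode, C4-H4 makes up 97% of the stretching of the three forming and breaking bonds in the imaginary mode.

I check the charge on the hydrogen too. It begins with 0.14 e on H4 at the reactant end of the path. The saddle point carries 0.33 e on H4 at the transition state.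

Only the energies remain. The convention comes before them: energies are given in electronic energy at ωB97M-V/def2-TZVP//B3LYP-D3(BJ)/def2-SVP in the gas phase, unless something else is named, and a barrier is counted from the minimum at the reactant end of the path. The two ends of the path are separated by a reaction energy in electronic energy between the minima at the two ends of the path at ωB97M-V/def2-TZVP//B3LYP-D3(BJ)/def2-SVP in the gas phase that comes to 31.9 kcal/mol.

How high is the climb? The method of the geometry itself gives a barrier of 79.8 kcal/mol in electronic energy above the minimum at the reactant end of the path at B3LYP-D3(BJ)/def2-SVP in the gas phase. A second functional yields a barrier of 87.2 kcal/mol in electronic energy above the minimum at the reactant end of the path at M06-2X/def2-TZVP//B3LYP-D3(BJ)/def2-SVP in the gas phase. The reference value is a barrier of 87.9 kcal/mol in electronic energy above the minimum at the reactant end of the path at ωB97M-V/def2-TZVP//B3LYP-D3(BJ)/def2-SVP in the gas phase. Against it, the blind forecast of 78.0 kcal/mol for the barrier in electronic energy above the minimum at the reactant end of the path at ωB97M-V/def2-TZVP//B3LYP-D3(BJ)/def2-SVP in the gas phase lies 9.9 kcal/mol under the calculated value.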